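What exactly do we mean by "the barrier" of this step, and how high is it?

Let us begin with the drawing, `CC(=O)N[C@@H]1C[C@H:4]2[CH:8]=[CH:6][C@@H:2]1[C:3](=O)[O:7]2>>O=[C:3]=[O:7].CC(=O)N[C@@H]1C[CH:4]=[CH:8][CH:6]=[CH:2]1`, and see what sits on the reacting atoms. C2 carries the carbonyl carbon C3. The acetamido group stands on the ring carbon next to C2. C4 carries the ring oxygen O7, and a methylene group stands next to C4. The double bond C6-C8 lies between C2 and C4. Across the arrow, C2-C3 and C4-O7 break, so C3 and O7 leave as carbon dioxide. C2-C6 and C8-C4 each rise to a double bond, C6-C8 drops to a single bond, and O7-C3 rises to a double bond.

The step drawn here, read from left to right, is a retro-Diels-Alder loss of carbon dioxide from the bicyclic adduct of a 2-pyrone and an alkene.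

What should that cost? The forecaster reasoned that the bridged skeleton and a twisted ester group should ready the reactant for this break, though it was mistaken about the twist, as the skeleton holds the ester nearly planar. It also expected a well arranged geometry at the saddle point. It concluded that both features should keep the barrier down.

And the overall balance? The forecaster expected the linear carbon dioxide, the opened bridge and the new conjugated diene to pull the reaction energy down. It expected the trade of two sigma bonds for two pi bonds to cost energy. The forecaster concluded that the step should still run clearly downhill.

Now we need a convention: what follows is electronic energy at ωB97M-V/def2-TZVP on geometries from B3LYP-D3(BJ)/def2-SVP in the gas phase, with each barrier counted from the reactant at its lowest located minimum, wherever nothing else is named. The calculation arrives at a 36.6 kcal/mol barrier at ωB97M-V/def2-TZVP//B3LYP-D3(BJ)/def2-SVP in the gas phase, in electronic energy, above the reactant at its lowest located minimum. The blind forecast of 33.0 kcal/mol for the barrier in electronic energy above the reactant at its lowest located minimum at ωB97M-V/def2-TZVP//B3LYP-D3(BJ)/def2-SVP in the gas phase came out 3.6 kcal/mol too low.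

Where does the count start? A second starting point is available, and from it the count gives a 36.5 kcal/mol barrier at ωB97M-V/def2-TZVP//B3LYP-D3(BJ)/def2-SVP in the gas phase, in electronic energy, above the minimum at the reactant end of the path.

What about the level of theory? Keeping the structures of the saddle point and of the minima on both sides as B3LYP-D3(BJ)/def2-SVP gave them, the barrier in electronic energy above the reactant at its lowest located minimum in the gas phase is 29.6 kcal/mol at B3LYP-D3(BJ)/def2-SVP, 29.2 kcal/mol at B3LYP/6-31G(d), 36.7 kcal/mol at M06-2X/6-311+G(d,p), 38.5 kcal/mol at M06-2X/6-31G(d) and 36.6 kcal/mol at ωB97M-V/def2-TZVP. Each of these can be set against the level that supplied the geometries. In electronic energy in the gas phase, the change from B3LYP-D3(BJ)/def2-SVP to B3LYP/6-31G(d)//B3LYP-D3(BJ)/def2-SVP moves the barrier, counted from the reactant at its lowest located minimum, by 0.4 kcal/mol: the two values count as about the same. Next, in electronic energy in the gas phase, the change from B3LYP-D3(BJ)/def2-SVP to M06-2X/6-31G(d)//B3LYP-D3(BJ)/def2-SVP raises the barrier, counted from the reactant at its lowest located minimum, by 8.9 kcal/mol. Then, in electronic energy in the gas phase, the change from B3LYP-D3(BJ)/def2-SVP to M06-2X/6-311+G(d,p)//B3LYP-D3(BJ)/def2-SVP raises the barrier, counted from the reactant at its lowest located minimum, by 7.1 kcal/mol.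

Finally, where does the step lead? The path ends with a reaction energy of -4.4 kcal/mol at ωB97M-V/def2-TZVP//B3LYP-D3(BJ)/def2-SVP in the gas phase, in electronic energy, between the minima at the two ends of the path. The geometry search itself gives a reaction energy of -8.9 kcal/mol at B3LYP-D3(BJ)/def2-SVP in the gas phase, in electronic energy, between the minima at the two ends of the path. The separated sides show a reaction energy of -1.3 kcal/mol at ωB97M-V/def2-TZVP//B3LYP-D3(BJ)/def2-SVP in the gas phase, in electronic energy, between the separate, relaxed molecules of the two sides. The blind forecast of -16.0 kcal/mol for the reaction energy in electronic energy between the separate, relaxed molecules of the two sides at ωB97M-V/def2-TZVP//B3LYP-D3(BJ)/def2-SVP in the gas phase came out 14.7 kcal/mol too low.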